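Which groups sit on and next to the reacting atoms of `C=[C:8]1O[CH:6]=[C:1](N)[N:5]1C>>C=[C:8]1O[CH:6]1/[C:1](N)=[N:5]/C`? C1 bears an amino group, N5 a methyl group, C6 a hydrogen, and C8 a methylene group held by an exocyclic double bond. The oxygen stands between C6 and C8, bonded to both.

What changes in this step is this: a carbon-carbon bond forms, a carbon-nitrogen bond breaks, a carbon-nitrogen single bond becomes a double bond and a carbon-carbon double bond becomes a single bond; the class of this step holds steps that start from one molecule, taken from two public data sets and computed anew, that share one pattern of such changes with it. Membership goes by the changing bonds and by which of them share an atom, not by what else the molecule bears; the largest member has 10 non-hydrogen atoms.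

What is the starting molecule? It is a five-membered ring of C8, the oxygen, C6, C1 and N5. Its one double bond inside the ring joins C1 and C6, and N5 closes the ring by its bonds to C1 and C8.

Which bonds change, and between which atoms? C8-C6 forms, joining the two carbons that share the oxygen. N5-C8 breaks, and the five-membered ring opens at that point. N5-C1 rises to a double bond. C1-C6 drops to a single bond.

What is new in the product? It holds a three-membered ring of C8, C6 and the oxygen. C6 now bears C1 as a substituent outside that ring, and C1 bears the amino group and a double bond to N5. N5 now bears only C1 and its methyl group.

The two barriers told here count from the minimum at the reactant end of the path; in this class one molecule passes through the saddle point; all at B3LYP-D3(BJ)/def2-SVP in the gas phase, the geometries and harmonic frequencies too.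

The energy that vibrations keep at absolute zero, the zero-point energy, differs between starting point and saddle point: that difference is added to the electronic barrier.

This step's barrier is 74.6 kcal/mol in electronic energy and 71.3 kcal/mol with zero-point energy: a correction of -3.3 kcal/mol.

Four in five of 194 counted steps of the class show a correction from -3.1 kcal/mol to -1.6 kcal/mol, median -2.3 kcal/mol; this step's correction lies under that range.

A margin of 0.8 kcal/mol around the electronic barrier less 2.3 kcal/mol took in at least four in five of these steps: keep it for a further step.

What the median correction gives here, 72.3 kcal/mol, misses the computed 71.3 kcal/mol by 1.0 kcal/mol: outside the margin.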